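Start at the reactant end of the path, with every bond still as drawn on the left of this scheme: `C[C:7]([CH3:9])=[CH:5][CH-:1][N+:3]#[C:10]c1ccoc1>>C[C:7](=[CH2:9])/[CH:5]=[CH:1]\[N:3]=[CH:10]\c1ccoc1`. Read the left side atom by atom, as with any substrate. C7 carries two methyl groups, and one of them is C9, with H9 among its hydrogens. C7 has a double bond to C5, C5 is joined to C1, and C1 bears the formal negative charge. C1 is joined to N3, which bears the formal positive charge and has a triple bond to C10. C10 carries a furan ring, five atoms with one oxygen, attached through a ring carbon.

As drawn, from left to right, this step is a [1,6] shift of hydrogen from a methyl group, cis to the dipole on the far carbon of the vinyl group, to the nitrile carbon of a C-vinyl nitrile ylide, giving a 2-azatriene.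

Now the right side: C10 carries the former H9 and the furan ring, C9 is a methylene end on C7, and the other methyl group stays where it was on C7. As drawn, H9-C9 breaks and H9-C10 forms. Every carbon and nitrogen of the chain keeps the same neighbours apart from that hydrogen. The drawing also rewrites the chain: C9-C7 rises to a double bond, C7-C5 drops to a single bond, C5-C1 rises to a double bond, and N3-C10 drops from a triple to a double bond. A chemist who wants to use this substrate has to know what that hydrogen move costs and what it pays.

For the numbers ahead, unless the sentence names something else, read every energy as electronic energy at B3LYP-D3(BJ)/def2-SVP in the gas phase and every barrier as measured from the minimum at the reactant end of the path. Charges are IAO charges and bond orders are Wiberg bond orders in the IAO basis.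

The atom to watch is H9, and the bonds are H9-C9 and H9-C10: at 24% of the stretch of the path in which the bonds change, the electronic energy at B3LYP-D3(BJ)/def2-SVP in the gas phase is 5.6 kcal/mol above the minimum at the reactant end of the path, with H9-C10 at 1.93 Å (bond order 0.08), H9-C9 at 1.12 Å (0.86).

Where does the transition state lie? The transition state lies at 63% of the stretch of the path in which the bonds change.

And how far have the bond changes come there? Judged by how far the bond changes have come at the transition state, 43% on average (under 40% early, over 60% late), the transition state is central; the per cent of the stretch says where it lies on the way, which is another measure.

How high is the pass? The calculation puts it at a 10.5 kcal/mol barrier at B3LYP-D3(BJ)/def2-SVP in the gas phase, in electronic energy, above the minimum at the reactant end of the path. Beside it stands a 13.3 kcal/mol barrier at ωB97M-V/def2-TZVP//B3LYP-D3(BJ)/def2-SVP in the gas phase, in electronic energy, above the minimum at the reactant end of the path. Along the path the bonds change in one stage.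

Beyond the transition state, H9-C10 and H9-C9 are again the bonds to read: at 100% of the stretch of the path in which the bonds change, the electronic energy at B3LYP-D3(BJ)/def2-SVP in the gas phase is 4.8 kcal/mol below the minimum at the reactant end of the path, with H9-C10 at 1.10 Å (bond order 0.87), H9-C9 at 2.01 Å (0.04).

From the point at 100% of that stretch the energy has 12.9 kcal/mol yet to fall to the minimum at the product end of the path. The calculation gives the step a -17.7 kcal/mol reaction energy at B3LYP-D3(BJ)/def2-SVP in the gas phase, in electronic energy, between the minima at the two ends of the path.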